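`c1cnc(-c2cc[c:1]([I:3])cc2)nn1.[Cu:4]<-1(<-[n]2c(cccc2)-c2[n]1cccc2)[N:2]1C(CCC1)=O`

On both sides of this step the triazine ring, a ring of six atoms with three nitrogens, stays joined to its benzene ring, and Cu4 keeps all its nitrogen partners. Those partners are unchanged: two pyridine rings joined carbon to carbon each lend a nitrogen to Cu4, and a five-membered lactam ring holds Cu4 through N2, with its carbonyl carbon next to N2. You asked what happens between the aryl iodide and this copper complex, and here is the step: `c1cnc(-c2cc[c:1]([I:3])cc2)nn1.[Cu:4]<-1(<-[n]2c(cccc2)-c2[n]1cccc2)[N:2]1C(CCC1)=O>>[Cu:4]<-1(<-[n]2ccccc2-c2cccc[n]21)([I:3])([c:1]1ccc(cc1)-c1nccnn1)[N:2]1CCCC1=O`. In kind, the step is an oxidative addition of an aryl halide to a neutral copper complex. Let us read the drawing together. Geometries and energies come from OrbMol v2 (a neural network potential). Before anything else, take the notation: in the drawing an arrow marks a bond for which the ligand gives both electrons. Now look at the metal. The ligands on Cu4 at the start include bipyridine and a deprotonated pyrrolidinone. C1 is the benzene carbon that carries I3, and these are the atoms to follow. As the drawing has it, Cu4-C1 and Cu4-I3 form while C1-I3 breaks.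

The drawing leaves some things open, and we can put them as questions. How do the partners stand to each other at the start? At the start the two molecules form one complex. Is the aryl iodide already on the copper there? The aryl halide is not yet bound to Cu4 at the start, and its approach is part of the climb. Which spin state applies? The complex was taken as a singlet throughout.

Now walk through the shape at the three points. Take the breaking bond first. C1-I3 passes from 2.09 Å in the reactant form to 2.41 Å in the transition state and to 3.03 Å in the product form. Then turn to the carbon arriving on the metal. Cu4-C1 is 2.05 Å at the saddle point and 1.90 Å in the product form. The iodine arrives alongside it. At the transition state Cu4-I3 is 2.53 Å, in the product form 2.49 Å. Look next at the angles around the copper. At the transition state the angle C1-Cu4-I3 is 62°, in the product form 86°. The angle N2-Cu4-C1 passes from 93° at the saddle point to 85° in the product form. The lactam nitrogen stays on the metal throughout. Cu4-N2 moves from 1.97 Å in the transition structure to 1.90 Å in the product form.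

Finally, the energies. OrbMol v2 approximates ωB97M-V/def2-TZVPD; a small network taught at that level on similar steps corrected the electronic energies. Zero-point energy is left out of the electronic energies. The measure is gas-phase electronic energy, from the starting minimum. The step takes a climb of 26.9 kcal/mol to the saddle point. Only one starting conformer and arrangement of the partners was followed. The end lies 21.9 kcal/mol above the start. From there the path holds a barrier that comes to 5.0 kcal/mol for the way back. One nitrogen of the chelating ligand is held only loosely by copper once this step has ended.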